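The forecaster's first thought would be for the drawing itself. We write it on the board: `C[C:8]1=[C:9](c2ccccc2)[C@:6]2(Cl)[C:1](=O)[O:5][C@H:3]1[CH:10]=[CH:11]2>>O=[C:1]=[O:5].C[c:8]1[cH:3][cH:10][cH:11][c:6](Cl)[c:9]1-c1ccccc1`. The step drawn here, read from left to right, is a retro-Diels-Alder loss of carbon dioxide from the bicyclic adduct of a 2-pyrone and an alkyne.

Let us read the left side slowly, with the chalk on each atom. A six-membered carbon ring runs through C3, C8, C9, C6, C11 and C10 and back to C3. C8 carries a methyl group and C9 a phenyl group, and a double bond joins those two carbons. C10 and C11 share the other double bond of the ring. C6 is a bridgehead bearing chlorine, and C3 is the other bridgehead, bearing a hydrogen. Across the ring lies the lactone bridge: C1, with its carbonyl oxygen, is bonded to C6, and O5 is bonded to C1 and to C3. On the right side of the arrow we see carbon dioxide, made of C1 and O5 with the carbonyl oxygen, and a benzene ring that keeps the methyl, the phenyl and the chlorine. As drawn, two bonds break: C6-C1 and C3-O5.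

Now let us follow the forecaster's reasoning. The forecaster reasoned that the new benzene ring would be the driving force of the step. It reasoned that only part of that gain would be felt at the transition state. The forecaster thought that the substituted diene unit would lower the barrier relative to a bare parent. The phenyl, the methyl and the chlorine were all expected to favour cleavage. The forecaster judged the barrier from that balance.

For the two bonds, the forecaster pictured any charge or radical character at C6 spread over the forming ring and helped by the chlorine. The forecaster argued that stretching C3-O5 would cost less because an ester bond to an allylic carbon should be weaker than the carbon-carbon bond of the bridge. It expected both bonds to be substantially stretched at the transition state, with C3-O5 somewhat further along than C6-C1. The forecaster reasoned that the large energy release should pull the transition state toward the reactant side. It reasoned that two bonds would have to be well stretched, and it concluded that the position would be central.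

Now we go to the calculation. The saddle point it locates has a single imaginary frequency of 592i cm-1. For the carbon-carbon bond of the bridge, the optimised structures have C6-C1 at 1.56 Å at the reactant end of the path and C6-C1 at 1.79 Å at the transition state. The forecast of 2.02 Å for C6-C1 is 0.23 Å longer than the calculated value. On the other side of the ring, the carbon-oxygen bond of the bridge comes out with C3-O5 at 1.47 Å at the reactant end of the path and C3-O5 at 1.91 Å at the transition state. The forecast of 2.20 Å for C3-O5 is 0.29 Å longer than the calculated value.

How high does all this lie? What follows is electronic energy at B3LYP-D3(BJ)/def2-SVP in the gas phase wherever nothing else is named, with each barrier counted from the reactant at its lowest located minimum. Across the whole arrow we have a reaction energy of -48.5 kcal/mol in electronic energy between the separate, relaxed molecules of the two sides at B3LYP-D3(BJ)/def2-SVP in the gas phase. The climb to the saddle point comes to a barrier of 14.1 kcal/mol in electronic energy above the reactant at its lowest located minimum at B3LYP-D3(BJ)/def2-SVP in the gas phase. The blind forecast of 24.0 kcal/mol for the barrier in electronic energy above the reactant at its lowest located minimum at B3LYP-D3(BJ)/def2-SVP in the gas phase lies 9.9 kcal/mol over the calculated value.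

For the look of the saddle point we need a measure: by bond order is meant the Wiberg bond order in the IAO basis, by charge the IAO charge. The two breaking bonds show a bond order of 0.61 for C6-C1 at the transition state and a bond order of 0.46 for C3-O5. In the departing unit we see a bond order of 1.40 for O5-C1. Around the ring we write down a bond order of 1.10 for C6-C11, a bond order of 1.05 for C6-C9 and a bond order of 1.16 for C10-C3. Further round stand a bond order of 1.15 for C3-C8, a bond order of 1.71 for C11-C10 and a bond order of 1.62 for C9-C8. Along the path the bonds change in one stage. As for the motion at the saddle point, C6-C1 makes up 49% of the stretching of the two breaking bonds in the imaginary mode, and C3-O5 makes up 51% of the stretching of the two breaking bonds in the imaginary mode. As for the distance each breaking bond has travelled, C6-C1 stands at 30% of its change in bond order at the transition state, and C3-O5 stands at 49% of its change in bond order. On average the two breaking bonds stand at 40% of their change in bond order. The blind forecast that the transition state would be central does not hold: the transition state is early.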